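`CS(=O)(=O)[N:9]=[N+:2]=[N-:1].C[C:7]1=[CH:5]CCC1=O`

Exam question: how high is the barrier of the step drawn below, and how does its number depend on the kind of energy and on the level of theory?

On the azide, N9 carries the methylsulfonyl group and stands at one end of the chain N9, N2, N1, with N1 as the open end. In the ring ketone, C7 carries the methyl group and is bonded to the carbonyl carbon, while C5 carries one hydrogen and is bonded to a ring methylene. These atoms carry their labels in the step as drawn: `CS(=O)(=O)[N:9]=[N+:2]=[N-:1].C[C:7]1=[CH:5]CCC1=O>>CS(=O)(=O)[N:9]1[N:2]=[N:1][C@@H:5]2CCC(=O)[C@:7]12C`. Two new bonds, N9-C7 and N1-C5, close a ring of five atoms. C7-C5 drops to a single bond, and N9-N2 drops to a single bond. The step drawn here, read from left to right, is a 1,3-dipolar cycloaddition of an azide to an alkene.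

How high does the saddle point between these two ends stand, and what number takes the place of the first one when the energy is counted in another way? Unless something else is named, an energy here is an electronic energy at ωB97M-V/def2-TZVP on geometries from B3LYP-D3(BJ)/def2-SVP in the gas phase and a barrier is counted from the separated molecules. The calculation gives the saddle point a 20.3 kcal/mol barrier in electronic energy above the separated molecules at ωB97M-V/def2-TZVP//B3LYP-D3(BJ)/def2-SVP in the gas phase.

The next kind of energy includes the zero-point energy, and with it the saddle point has a 21.7 kcal/mol barrier in electronic energy with zero-point energy above the separated molecules at ωB97M-V/def2-TZVP//B3LYP-D3(BJ)/def2-SVP in the gas phase. The quantity after that is the heat taken up at constant pressure in passing from the reactants to the saddle point. For this quantity, the computed value is a 20.9 kcal/mol barrier in enthalpy above the separated molecules at ωB97M-V/def2-TZVP//B3LYP-D3(BJ)/def2-SVP in the gas phase.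

The move to free energy raises two questions: which treatment of the low modes is meant, and which standard state? The harmonic treatment gives a 36.4 kcal/mol barrier in free energy (harmonic, 1 atm) above the separated molecules at ωB97M-V/def2-TZVP//B3LYP-D3(BJ)/def2-SVP in the gas phase. The low modes after Grimme give a 36.2 kcal/mol barrier in free energy (low modes after Grimme, 1 atm) above the separated molecules at ωB97M-V/def2-TZVP//B3LYP-D3(BJ)/def2-SVP in the gas phase. What does the other standard state do to these two free energies? The harmonic treatment now gives a 34.5 kcal/mol barrier in free energy (harmonic, 1 M) above the separated molecules at ωB97M-V/def2-TZVP//B3LYP-D3(BJ)/def2-SVP in the gas phase. The low modes after Grimme now give a 34.3 kcal/mol barrier in free energy (low modes after Grimme, 1 M) above the separated molecules at ωB97M-V/def2-TZVP//B3LYP-D3(BJ)/def2-SVP in the gas phase.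

The level of theory is the remaining question: what does each level give on one and the same set of geometries? One set of structures, the saddle point and the minima on both sides as optimised at B3LYP-D3(BJ)/def2-SVP, gives a barrier in electronic energy above the separated molecules in the gas phase of 10.8 kcal/mol at B3LYP-D3(BJ)/def2-SVP, 10.3 kcal/mol at B3LYP-D3(BJ)/6-31G(d), 17.9 kcal/mol at B3LYP-D3(BJ)/def2-TZVP, 17.3 kcal/mol at ωB97X-D/6-311+G(d,p) and 20.3 kcal/mol at ωB97M-V/def2-TZVP. Three comparisons start from the level of the geometries. First, with B3LYP-D3(BJ)/def2-SVP as the reference, B3LYP-D3(BJ)/6-31G(d)//B3LYP-D3(BJ)/def2-SVP moves the barrier, counted from the separated molecules, by no more than 0.5 kcal/mol, in electronic energy in the gas phase: the two values count as about the same. Second, with B3LYP-D3(BJ)/def2-SVP as the reference, B3LYP-D3(BJ)/def2-TZVP//B3LYP-D3(BJ)/def2-SVP gives a barrier, counted from the separated molecules, that is 7.1 kcal/mol higher, in electronic energy in the gas phase. Third, with B3LYP-D3(BJ)/def2-SVP as the reference, ωB97X-D/6-311+G(d,p)//B3LYP-D3(BJ)/def2-SVP gives a barrier, counted from the separated molecules, that is 6.5 kcal/mol higher, in electronic energy in the gas phase.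

Where does the step lead? The path ends in a -6.7 kcal/mol reaction energy in electronic energy between the minima at the two ends of the path at B3LYP-D3(BJ)/def2-SVP in the gas phase. The step shows a -11.7 kcal/mol reaction energy in electronic energy between the minima at the two ends of the path at ωB97M-V/def2-TZVP//B3LYP-D3(BJ)/def2-SVP in the gas phase.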